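`C[C:2](=[O:7])[C:5](c1ccccn1)=[C:4]=[O:8].C[C:10](C(F)(F)F)=[O:1]`

Let us start with what sits on the reacting atoms. In the first molecule, C4 is a ketene carbon, double-bonded to O8 and to C5. C5 carries a pyridine ring, joined through the carbon next to the ring nitrogen, and also C2, a carbonyl carbon with a methyl group and O7 on it. In the second molecule, C10 is a ketone carbon with O1 on it, flanked by a methyl group and a trifluoromethyl group.

Here is the step as drawn: `C[C:2](=[O:7])[C:5](c1ccccn1)=[C:4]=[O:8].C[C:10](C(F)(F)F)=[O:1]>>C[C:2]1=[C:5](c2ccccn2)[C:4](=[O:8])[O:1][C@:10](C)(C(F)(F)F)[O:7]1`.

As drawn, from left to right, this step is a [4+2] cycloaddition of an alpha-oxoketene with a carbonyl compound to a 1,3-dioxin-4-one.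

Reading the drawing, O7-C10 forms and C4-O1 forms, so a six-membered ring closes in the product. C2-C5 rises to a double bond. O7-C2, C5-C4 and C10-O1 each drop to a single bond.

How high is the saddle point of this step, and what does the reaction energy come to? How far do those numbers differ from one level to the next? The saddle point and the minima on both sides are optimised at B3LYP-D3(BJ)/def2-SVP, and every other level we take up is a single point on those geometries.

For the energies, what follows is electronic energy at B3LYP-D3(BJ)/def2-SVP in the gas phase wherever nothing else is named, with each barrier counted from the separated molecules. We begin with the saddle point, where the calculation arrives at a barrier of 4.1 kcal/mol in electronic energy above the separated molecules at B3LYP-D3(BJ)/def2-SVP in the gas phase. For the step as a whole we write down a reaction energy in electronic energy between the separate, relaxed molecules of the two sides at B3LYP-D3(BJ)/def2-SVP in the gas phase that comes to -30.8 kcal/mol.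

Now we keep the same functional and change the basis set. The saddle point now stands at a barrier of 3.8 kcal/mol in electronic energy above the separated molecules at B3LYP-D3(BJ)/6-31G(d)//B3LYP-D3(BJ)/def2-SVP in the gas phase. Across the step we have a reaction energy in electronic energy between the separate, relaxed molecules of the two sides at B3LYP-D3(BJ)/6-31G(d)//B3LYP-D3(BJ)/def2-SVP in the gas phase that comes to -30.6 kcal/mol. In electronic energy in the gas phase, the change from B3LYP-D3(BJ)/def2-SVP to B3LYP-D3(BJ)/6-31G(d)//B3LYP-D3(BJ)/def2-SVP moves the barrier, counted from the separated molecules, by 0.2 kcal/mol, which counts as about the same.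

Next we turn to the other functional and take its two basis sets in turn. The first of them brings a barrier of 9.0 kcal/mol in electronic energy above the separated molecules at M06-2X/6-311+G(d,p)//B3LYP-D3(BJ)/def2-SVP in the gas phase. Beside that barrier we note a reaction energy in electronic energy between the separate, relaxed molecules of the two sides at M06-2X/6-311+G(d,p)//B3LYP-D3(BJ)/def2-SVP in the gas phase that comes to -30.1 kcal/mol. In electronic energy in the gas phase, the change from B3LYP-D3(BJ)/def2-SVP to M06-2X/6-311+G(d,p)//B3LYP-D3(BJ)/def2-SVP raises the barrier, counted from the separated molecules, by 4.9 kcal/mol.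

The remaining basis set is the last entry on our board. There the calculation has a barrier of 10.3 kcal/mol in electronic energy above the separated molecules at M06-2X/def2-TZVP//B3LYP-D3(BJ)/def2-SVP in the gas phase. We write next to it a reaction energy in electronic energy between the separate, relaxed molecules of the two sides at M06-2X/def2-TZVP//B3LYP-D3(BJ)/def2-SVP in the gas phase that comes to -30.3 kcal/mol. In electronic energy in the gas phase, the change from B3LYP-D3(BJ)/def2-SVP to M06-2X/def2-TZVP//B3LYP-D3(BJ)/def2-SVP raises the barrier, counted from the separated molecules, by 6.2 kcal/mol.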